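Which groups sit on the reacting atoms? In the methylthio member the reaction is drawn as `Cl[C:2]#[N+:6][N-:8]c1ccccc1.CS[C:4]#[CH:3]>>CS[c:4]1[n:8](-c2ccccc2)[n:6][c:2](Cl)[cH:3]1`. The first partner, `Cl[C:2]#[N+:6][N-:8]c1ccccc1`, is common to all seven members: its C2 carries a chlorine, its N8 carries a phenyl ring, and N6 stands between them. The second partner, `[CH:3]#[C:4]SC`, is a terminal alkyne: C3 carries a hydrogen, and C4 carries the methylthio group.

What happens to these atoms? Two bonds form, C2-C3 and N8-C4, and the reacting atoms make a ring of five atoms at the transition state. The product `CS[c:4]1[cH:3][c:2](Cl)[n:6][n:8]1-c1ccccc1` is a pyrazole: the chlorine stays on the carbon that was C2, the phenyl ring stays on N8, and the group from C4 ends up on the ring atom next to N8.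

What differs from member to member? The group on C4 and nothing else. It sits on one of the two alkyne atoms that take up a new bond, and C3 beside it keeps its hydrogen in every member. Sorted by the atom that joins them to C4, the seven fall into three sets. Methyl, ethyl and hydroxymethyl attach through carbon, and in `[CH:3]#[C:4]CO` the oxygen stands one carbon away from C4. Methoxy and methylthio attach through oxygen and sulfur respectively, as in `C#COC`. Chloro and bromo attach through a halogen, as in `C#CCl`.

What should these groups do to the barrier? The forecaster reasoned that the chlorine on C2 would make that carbon electrophilic. It reasoned that the filled pi orbital of the alkyne would then feed the empty orbital of the dipole, with C3 as the nucleophilic end. Groups that push electron density toward C3 should lower the barrier most. The forecaster expected that methoxy would come lowest through donation from the oxygen lone pairs. Methylthio should come next, because the longer carbon-sulfur bond should pass on that donation less well. The forecaster judged that the halogens would donate weakly but make the alkyne easier to bend. Bromo should sit below chloro. A mildly withdrawing oxygen should place hydroxymethyl just below the plain alkyls. The forecaster assumed that alkyl groups would neither give nor take much and would sit highest, with methyl slightly below ethyl.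

How high are the barriers in the calculation? The setting, unless another is named: electronic energy, ωB97M-V/def2-TZVP//B3LYP-D3(BJ)/def2-SVP, the gas phase, with a barrier measured from the separated molecules. The blind forecast that the barriers would rise in the order the methoxy member, the methylthio member, the bromo member, the chloro member, the hydroxymethyl member, the methyl member and the ethyl member does not hold: in rising order of the barrier in electronic energy above the separated molecules at ωB97M-V/def2-TZVP//B3LYP-D3(BJ)/def2-SVP in the gas phase: the hydroxymethyl member, 1.0 kcal/mol; the methylthio member, 3.4 kcal/mol; the ethyl member, 4.8 kcal/mol, and the methoxy member, 5.1 kcal/mol, and the methyl member, 5.3 kcal/mol, and the bromo member, 5.5 kcal/mol, and the chloro member, 5.8 kcal/mol, about the same. Between them lies a range of 4.8 kcal/mol between the lowest and the highest value of the barrier in electronic energy above the separated molecules at ωB97M-V/def2-TZVP//B3LYP-D3(BJ)/def2-SVP in the gas phase in the series.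

What charge does C4 carry at the start of the path? By bond order is meant the Wiberg bond order in the IAO basis, by charge the IAO charge, at B3LYP-D3(BJ)/def2-SVP. In rising order of the charge on C4 at the reactant end of the path: the methylthio member, -0.21 e; the bromo member, -0.18 e; the chloro member, -0.11 e; the hydroxymethyl member, -0.04 e, and the ethyl member, -0.03 e, and the methyl member, -0.02 e, about the same; the methoxy member, 0.15 e. Across the series the barrier in electronic energy above the separated molecules at ωB97M-V/def2-TZVP//B3LYP-D3(BJ)/def2-SVP in the gas phase shows no usable straight-line relation with the charge on C4 at the reactant end of the path.

Now the energy of the whole reaction. For the ring closure the calculation has a reaction energy for the methoxy member of -124.6 kcal/mol in electronic energy between the separate, relaxed molecules of the two sides at ωB97M-V/def2-TZVP//B3LYP-D3(BJ)/def2-SVP in the gas phase. The alkyne with the hydroxyl group comes with a reaction energy for the hydroxymethyl member of -118.6 kcal/mol in electronic energy between the separate, relaxed molecules of the two sides at ωB97M-V/def2-TZVP//B3LYP-D3(BJ)/def2-SVP in the gas phase. Beside these stands a reaction energy for the methyl member of -115.6 kcal/mol in electronic energy between the separate, relaxed molecules of the two sides at ωB97M-V/def2-TZVP//B3LYP-D3(BJ)/def2-SVP in the gas phase. Does the reaction energy go along with the barrier here? Among the seven members, in five of the eight pairs that differ in both, the lower barrier in electronic energy above the separated molecules at ωB97M-V/def2-TZVP//B3LYP-D3(BJ)/def2-SVP in the gas phase goes with the higher reaction energy between the separate, relaxed molecules of the two sides, in the other three with the lower: the two do not go one way together; in three further pairs the barrier differs though the reaction energy does not.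

How far have the two new bonds come at the saddle point? The transition state is early in all seven members. The two forming bonds have made 13% of their change in bond order on average at the transition state of the hydroxymethyl member. The two forming bonds have made 12% of their change in bond order on average at the transition state of the methoxy member.

How evenly do the two bonds share that change? The calculation assigns a synchronicity of 0.91 at the transition state of the methoxy member, beside a synchronicity of 0.70 at the transition state of the hydroxymethyl member. C2-C3 and N8-C4 are about equally far along at the transition state of the methoxy member. At the transition state of the chloro member, C2-C3 and N8-C4 are about equally far along.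

What are the two distances at the saddle point? The optimised structures have 2.28 Å for C2-C3 and 2.73 Å for N8-C4 at the transition state of the hydroxymethyl member, and 2.33 Å for C2-C3 and 2.68 Å for N8-C4 at the transition state of the methylthio member. Next come 2.35 Å for C2-C3 and 2.64 Å for N8-C4 at the transition state of the ethyl member, and 2.34 Å for C2-C3 and 2.65 Å for N8-C4 at the transition state of the methyl member. Beside these stand 2.36 Å for C2-C3 and 2.63 Å for N8-C4 at the transition state of the bromo member, and 2.37 Å for C2-C3 and 2.59 Å for N8-C4 at the transition state of the chloro member. Then comes 2.45 Å for C2-C3 and 2.46 Å for N8-C4 at the transition state of the methoxy member.

Does the C2-C3 distance at the transition state go along with the barrier? Among the seven members, in every pair that differs in both, the lower barrier in electronic energy above the separated molecules at ωB97M-V/def2-TZVP//B3LYP-D3(BJ)/def2-SVP in the gas phase goes with the shorter C2-C3 distance at the transition state; in three further pairs the barrier differs though that distance does not.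

And the N8-C4 distance at the transition state? Among the seven members, in every pair that differs in both, the lower barrier in electronic energy above the separated molecules at ωB97M-V/def2-TZVP//B3LYP-D3(BJ)/def2-SVP in the gas phase goes with the longer N8-C4 distance at the transition state; in one further pair the barrier differs though that distance does not.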